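As drawn, the azimine `CC(=O)[N-:2]/[N+:3](C)=[N:9]/C` has an acetyl group on N2, a methyl group on N3 and a methyl group on N9, and the alkyne `CC[C:5]#[CH:1]` has an ethyl group on C5 and a hydrogen on C1; the product side is `CC[C:5]1=[CH:1][N:2](C(C)=O)[N:3](C)[N:9]1C`. The step drawn here, read from left to right, is a 1,3-dipolar cycloaddition of an azimine to an alkyne. The left side holds two separate molecules. In the azimine the three nitrogens form an open chain with N3 in the middle: N2 bears the formal negative charge, N3 the formal positive charge, and N3 is double-bonded to N9. In the alkyne, C1 is the terminal carbon of the triple bond and C5 the internal one. The right side holds one neutral molecule, a five-membered ring running C1, N2, N3, N9, C5 and back to C1. Two bonds are new on the product side. N2-C1 joins the acetyl-bearing nitrogen to the carbon with the hydrogen, and N9-C5 joins the methyl-bearing end of the chain to the carbon with the ethyl group. N9-N3 drops to a single bond, and C5-C1 drops to a double bond, the one double bond of the ring. Each of N2, N3 and N9 has three single bonds in the product. The energies are electronic, in the gas phase; the two levels differ in how the energy is computed, not in the structures: the geometries are those of B3LYP-D3(BJ)/def2-SVP; reaction energies are differences between the separate, relaxed molecules of the two sides. The reaction energy of this step is -56.4 kcal/mol at B3LYP/def2-SVP, -64.3 kcal/mol at B3LYP-D3(BJ)/def2-SVP: the reaction energy shifts by -7.9 kcal/mol. Within the class, over 413 counted steps, the median shift is -8.1 kcal/mol, with eight of ten between -9.8 kcal/mol and -6.8 kcal/mol; this step, one of those counted, lies inside that span. Given a further step of the class, the reaction energy at B3LYP-D3(BJ)/def2-SVP is estimated as the one at B3LYP/def2-SVP less 8.1 kcal/mol, give or take 1.7 kcal/mol, as far as that span reaches from the median; the margin is on the shift between the two levels alone, not on how accurate either level is. Worked on this step, -56.4 kcal/mol less 8.1 kcal/mol makes -64.5 kcal/mol, against -64.3 kcal/mol at B3LYP-D3(BJ)/def2-SVP, a gap of 0.2 kcal/mol, inside the margin. On the same geometries the more reliable ωB97M-V/def2-TZVP gives this step a reaction energy of -62.3 kcal/mol.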